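You ask: for `C1(c2n[c:3](ccc2)[Cl:8])CCN(CC1)C(=O)CCC(F)(F)F.[c:6]1([O-:5])ccccc1>>c1cc(C2CCN(CC2)C(CCC(F)(F)F)=O)n[c:3](c1)[O:5][c:6]1ccccc1.[Cl-:8]`, how high is the barrier, and how long are C3-O5 and C3-Cl8 at the transition state?

Let us begin with what a forecaster had in hand: the structures, the bonds that change and the question, with no number of the calculation. The drawing shows an attack of an anionic nucleophile on an aromatic carbon that bears a halogen. The substrate `C(CC(F)(F)F)C(=O)N1CCC(c2n[c:3]([Cl:8])ccc2)CC1` bears chlorine on C3, a ring carbon bonded to the ring nitrogen, and the phenoxide `c1cccc[c:6]1[O-:5]` bears its negative charge on O5. Between the two sides C3-O5 forms and C3-Cl8 breaks, which gives chloride as a product.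

The forecaster reasoned that the ring nitrogen was the only real activator at C3. It reasoned that this one nitrogen would give an adduct only modest stabilisation. The forecaster thought that the amide and the trifluoromethyl group were too remote to act through the ring. It expected no stable adduct and a single transition state shaped like a distorted adduct. In that picture O5 should be largely bonded to C3, while C3-Cl8 should be stretched but unbroken. The forming bond should stand longer than a finished aryl ether bond, and C3-Cl8 should stand noticeably beyond its usual length. The forecaster argued that the phenoxide was a weak nucleophile that would give up much of its stabilisation at the transition state. It also expected this loss to raise the barrier. It also judged that the two partners would be fairly well bound to each other.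

Structures and energies come from OrbMol v2, which is a neural network potential. For what comes next, gas-phase free energy (1 atm, 298 K, Grimme's treatment of low modes) is meant, measured from the complex of both partners, if nothing else is said. For the attack of O5 on C3, the computation returns a 19.9 kcal/mol barrier. The blind forecast of 21.0 kcal/mol for the barrier turned out 1.1 kcal/mol too high. The step as a whole has a reaction energy of -21.6 kcal/mol, from start to end of the path, with the products together as one complex. The barrier belongs to a single starting conformer.

Now the bonds themselves, and a word on terms: GFN2-xTB yielded charges and Wiberg bond orders. Computed values give C3-O5 with a bond order of 0.57 at the transition state, C3-Cl8 with a bond order of 0.83 and C6-O5 with a bond order of 1.14. Next the oxygen on C3: the optimised structures have C3-O5 at 1.37 Å at the path's product end and C3-O5 at 1.69 Å in the transition state. The forecast of 1.85 Å for C3-O5 was 0.16 Å too long. The chlorine on C3 appears in the calculation with a C3-Cl8 length of 1.75 Å at the reactant end and C3-Cl8 at 1.83 Å at the saddle. The forecast of 2.10 Å for C3-Cl8 lay 0.27 Å too long. The potential approximates ωB97M-V/def2-TZVPD. To agree with DFT on similar steps, the energy of the saddle point was lowered by three tenths of a kcal/mol.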